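`O=[N+]([O-])c1ccc(-c2cc[c:2](-[c:1]3[n:3][o:7][c:9](=O)[o:4]3)cc2)cc1>>O=[C:9]=[O:7].O=[N+]([O-])c1ccc(-c2cc[c:2]([N:3]=[C:1]=[O:4])cc2)cc1`

`C[Si](C)(C)Oc1cc[c:2](-[c:1]2[n:3][o:7][c:9](=O)[o:4]2)cc1>>C[Si](C)(C)Oc1cc[c:2]([N:3]=[C:1]=[O:4])cc1.O=[C:9]=[O:7]`

Taken from left to right as drawn, each of the two reactions is a loss of carbon dioxide from a dioxazolone to an isocyanate (the Lossen type).

The single change between the two structures is one group on the benzene ring that carries the heterocycle: the 4-nitrophenyl member has a 4-nitrophenyl group there, and the trimethylsiloxy member has a trimethylsiloxy group, bound to the ring through its oxygen atom. In each member the left-hand side is one molecule. Its heterocycle is a ring of five atoms: two carbons, one nitrogen and two oxygens. C1 of this ring is joined to C2 of the benzene ring. Within the heterocycle, C1 is bonded to N3 and O4, N3 to O7, and C9 to O7 and O4, and C9 also bears a carbonyl oxygen outside the ring. The right-hand side is two molecules: carbon dioxide, built from C9, O7 and that carbonyl oxygen, and an aryl isocyanate, in which C2 bears N3, N3 bears C1 and C1 bears O4. In both members one new bond appears: C2-N3 forms. Three bonds are lost: C2-C1, N3-O7 and C9-O4. C1-O4 rises to a double bond, and O7-C9 rises to a double bond. On both sides the changed group stands further off from these atoms: on the ring carbon para to C2, which carries C1 on the left-hand side and N3 on the right-hand side.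

Lower means more negative or less positive, and a lower member is named only where the two differ by more than 1.0 kcal/mol; only the kind of energy changes; level and medium stay B3LYP-D3(BJ)/def2-SVP and the gas phase; either member's reaction energy is a difference between the separate, relaxed molecules of the two sides: right-hand side less left-hand side; structures are not part of the comparison: reactants and products are those of B3LYP-D3(BJ)/def2-SVP, and so are the harmonic frequencies; the conditions behind a free energy are an ideal gas at 1 atm for each molecule, and 298.15 K; both reactions split one molecule into two; the entropy gained with the new free motion enters only the free energy, with a minus sign. The 4-nitrophenyl member has a reaction energy of -41.6 kcal/mol in electronic energy, the trimethylsiloxy member one of -38.8 kcal/mol, so that the 4-nitrophenyl member lies 2.8 kcal/mol lower. In free energy the 4-nitrophenyl member shows a reaction energy of -55.6 kcal/mol, the trimethylsiloxy member one of -53.0 kcal/mol, so that the 4-nitrophenyl member lies 2.6 kcal/mol lower. Run the trimethylsiloxy member's reaction forwards and the 4-nitrophenyl member's backwards, on paper: the energy of that exchange is the trimethylsiloxy member's reaction energy less the 4-nitrophenyl member's. Between electronic energy and free energy the shifts in reaction energy are -14.0 kcal/mol for the 4-nitrophenyl member, -14.2 kcal/mol for the trimethylsiloxy member; that takes the difference from +2.8 kcal/mol to +2.6 kcal/mol: a change of 0.2 kcal/mol. For this class the count runs over 269 pairs, which draw on 190 reactions: one reaction energy shifts by 14.1 kcal/mol and a pair's difference by 0.3 kcal/mol (median sizes); in eight pairs out of ten the difference changes by 0.6 kcal/mol at most; of 104 pairs with a lower member in electronic energy, that member is still the lower in free energy in 93, the other one in none, and the call is too close in 11; this pair is one of the pairs counted for the class. Given a further pair from this class, take the difference in free energy to be its value in electronic energy: within 0.6 kcal/mol of that value eight times out of ten; in 93 of the 104 ranked pairs the lower member stays the same; for a single reaction energy the median shift is 14.1 kcal/mol: at least twice a difference's 0.3 kcal/mol; whether the harmonic treatment is right in itself, these counts do not say. In this pair the difference changes by 0.2 kcal/mol, within the rule's 0.6 kcal/mol; in electronic energy as in free energy, the lower reaction energy belongs to the 4-nitrophenyl member.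

How often such an estimate holds was counted on some computed cases of the class; for further cases it may hold less often.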